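`N[C:6](=O)[N@H+:5](O)[O-:1]`

A carbamoyl group, a hydroxyl group, a hydrogen and the oxygen O1 sit on the reacting nitrogen N5 in the step `N[C:6](=O)[N@H+:5](O)[O-:1]>>N[C:6](=O)[O:1][NH:5]O`. Sorted by what happens to the bonds, this step stands with steps that start from one molecule, from a public data set, recomputed alike, in which likewise a carbon-oxygen bond forms and a carbon-nitrogen bond breaks. Membership goes by the changing bonds and by which of them share an atom, not by what else the molecule bears; the largest member has 10 non-hydrogen atoms. The reactant `N[C:6](=O)[N@H+:5](O)[O-:1]` carries two formal charges that cancel: N5 is positive and bears four different substituents, and O1 is negative and has N5 as its one neighbour. N5 is a stereocentre as drawn. C6 is the carbonyl carbon of the carbamoyl group, with a doubly bonded oxygen, an amino group and N5 as its three neighbours. In this step the carbamoyl group passes from N5 to the adjacent O1: the C6-O1 bond forms and the N5-C6 bond breaks. At the saddle point the reacting atoms C6, N5 and O1 form a ring of three atoms. The product `N[C:6](=O)[O:1][NH:5]O` is uncharged at every atom. O1 now links C6 to N5, C6 bears O1 where it bore N5, and N5 is left with O1, the hydroxyl group and a hydrogen. Geometries from B3LYP-D3(BJ)/def2-SVP; on them electronic energies in the gas phase, barriers from the minimum at the reactant end of the path. This step's barrier is 20.4 kcal/mol at M06-2X/def2-TZVP and 21.0 kcal/mol at ωB97M-V/def2-TZVP: it moves by +0.6 kcal/mol. That move has a median of -2.1 kcal/mol in its class (145 steps computed alike) and runs from -3.2 kcal/mol to +0.1 kcal/mol in eight of ten: this step lies over the upper end of that span. Here the allowance outweighs the class's median move, -2.1 kcal/mol; the barrier at ωB97M-V/def2-TZVP of a next step computed alike is estimated by its barrier at M06-2X/def2-TZVP with the class's median added, give or take 2.2 kcal/mol: it held in eight of ten or more of these steps. This step's own barriers, 20.4 kcal/mol at M06-2X/def2-TZVP and 21.0 kcal/mol at ωB97M-V/def2-TZVP, differ by 0.6 kcal/mol; adding the median gives 18.3 kcal/mol and leaves 2.7 kcal/mol: outside the allowance; for this one step adding the median widens the miss. This step is one of the 145 steps counted.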